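How close does a forecast from the structures alone come for this step?

The forecaster could see the structures, the bonds that change, the level and the medium, and it could see no number of the calculation. Here is the drawing it had: `OC(=O)[C@]1([C@]([NH2+:5]CCC)([O-:9])OCC(F)(F)F)CCC2(CCCCCC2)C1.[c:2]1(cccc[nH:8]1)=[O:6]>>C(=O)([C@]1([C@]([NH:5]CCC)([OH:9])OCC(F)(F)F)CCC2(C1)CCCCCC2)O.c1[c:2]([OH:6])[n:8]ccc1`. What happens here is a proton relay via 2-pyridone which converts a zwitterionic tetrahedral adduct into the neutral one.

Read the drawing slowly. The substrate holds N5 and O9 on one tetrahedral carbon. That carbon also carries the trifluoroethoxy group and a ring carbon that bears a carboxylic acid. N5 has a formal plus charge and holds H5, and O9 has a formal minus charge. The pyridone is a six-membered ring with H8 on N8 and O6 on C2. Two bonds form, O9-H8 and H5-O6, and two break, N5-H5 and N8-H8. In the products N5 is a neutral nitrogen, O9 is a hydroxyl oxygen and the ring carries a hydroxyl group at C2.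

The forecaster reasoned that a charge-separated adduct would be poorly stabilised in the gas phase. It expected that neutralising this adduct would release a great deal of energy. The forecaster concluded that the step should be strongly downhill with a low barrier. It expected O9 to be highly basic. The forecaster assumed that the pyridone hydrogen would be fairly acidic. H8 should therefore be drawn strongly towards O9 and should move first. The forecaster pictured O6 growing more basic as the ring gave up H8, and it thought that O6 would then pull H5 from N5. The remaining cost should come from the heavy atoms closing up and from stretching the bond between N5 and H5. H5 was thought to be the last proton to move. The forecaster judged the ammonium group a moderately good acid. It expected the bond between N5 and H5 to be moderately stretched at the saddle point. The contact between H5 and O6 should be clearly longer than a normal hydroxyl bond.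

Now to the calculation. The origin of energies and coordinates is OrbMol v2, which is a neural network potential. Gas-phase electronic energy is meant, counted from the reactant-side minimum; at the start of the path the molecules form a single complex.

The balance of the step comes out as a reaction energy of -1.9 kcal/mol from one end of the path to the other, where the products stay together as one complex. At this level, and counted from complex to complex, the step is less downhill than the forecaster expected. For the climb itself, the calculation gives a barrier that comes to 3.8 kcal/mol. The blind guess of 3.5 kcal/mol for the barrier lay 0.3 kcal/mol too low. One arrangement and conformer of the partners was followed, and a lower one is not ruled out.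

Now look at H8. On the ring nitrogen the optimised structures have an N8-H8 separation of 1.06 Å at the start of the path and N8-H8 at 1.35 Å at the transition state. On O9 they have O9-H8 at 1.15 Å at the saddle and O9-H8 at 0.99 Å at the path's product end. Bond orders are Wiberg values, from GFN2-xTB. These two bonds carry a bond order of 0.35 for N8-H8 in the transition structure and a bond order of 0.51 for O9-H8. The ring bond at the pyridone oxygen has a bond order of 1.39 for O6-C2.

Turn next to H5, the proton on N5. Its bond to that nitrogen appears as N5-H5 at 1.04 Å at the path's reactant end and N5-H5 at 1.10 Å in the transition state. The forecast of 1.17 Å for N5-H5 was 0.07 Å too long. The same bond has a bond order of 0.70 for N5-H5. Its partner on the pyridone oxygen has a bond order of 0.19 for H5-O6. The optimised geometries give H5-O6 measuring 1.01 Å at the end of the path and H5-O6 at 1.50 Å in the transition structure. The guess of 1.40 Å for H5-O6 lay 0.10 Å too short. The potential mimics ωB97M-V with def2-TZVPD. The energy of the saddle point was lowered by three tenths of a kcal/mol, a correction fitted to DFT on steps of this kind. Zero-point energy is left out of the electronic energies, while a hydrogen moves in this step. The drawing leaves out a hydrogen bond from a hydrogen on nitrogen of the substrate to a carbonyl oxygen of the substrate, present at the start and at the saddle point.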